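How much does a barrier like this one depend on the kind of calculation, and what should I allow on a next step of the same sort?

Start with the groups on the reacting atoms, which the drawing gives directly: `C/[CH:6]=[C:1](O)\[N:3]=[C:7](/N)O>>C[CH:6]1[C:7](N)(O)[N:3]=[C:1]1O`. Sorted by what happens to the bonds, this step stands with steps that start from one molecule, from a public data set, recomputed alike, in which likewise a carbon-carbon bond forms, a carbon-nitrogen single bond becomes a double bond, a carbon-carbon double bond becomes a single bond and a carbon-nitrogen double bond becomes a single bond. The class takes in which changing bonds share an atom and leaves out all else in a structure; in size the members go up to 10 non-hydrogen atoms.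

The reactant is an open chain with two double bonds, C1-C6 and C7-N3, linked through the C1-N3 single bond. At one end, C6 carries a methyl group and a hydrogen. Next to it, C1 carries a hydroxyl group. At the other end, C7 carries an amino group and a hydroxyl group, and N3, between C1 and C7, carries no substituent. In the step the two ends of the chain meet: the new bond C7-C6 forms. C1-C6 drops to a single bond, C1-N3 rises to a double bond, and C7-N3 drops to a single bond. At the saddle point the reacting atoms form a ring of four atoms. What is new in the product, `C[CH:6]1[C:1](O)=[N:3][C:7]1(N)O`, is a four-membered ring of C6, C7, N3 and C1, in which C7 now bears four single bonds, to the amino group, the hydroxyl group, N3 and C6, and C6 bears the methyl group, a hydrogen, C1 and C7.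

The geometries come from B3LYP-D3(BJ)/def2-SVP; the barriers, electronic energies in the gas phase, count from the minimum at the reactant end of the path. -0.1 kcal/mol: by so much this step's barrier moves from B3LYP-D3(BJ)/def2-SVP, 44.4 kcal/mol, to ωB97M-V/def2-TZVP, 44.3 kcal/mol. Over 289 steps of the class, computed alike, that change has a median of -0.8 kcal/mol; its middle eight tenths run from -3.4 kcal/mol to +0.7 kcal/mol: this step lies inside that span. The class's median move, -0.8 kcal/mol, is smaller than the allowance, so it is the allowance that counts; the barrier at ωB97M-V/def2-TZVP of a next step computed alike is estimated by its barrier at B3LYP-D3(BJ)/def2-SVP with the class's median added, give or take 2.6 kcal/mol: it held in eight of ten or more of these steps. With nothing added this step's barrier at B3LYP-D3(BJ)/def2-SVP lies 0.1 kcal/mol from the one at ωB97M-V/def2-TZVP; the class's median brings it to 43.6 kcal/mol, which is 0.7 kcal/mol off: within the allowance; for this one step adding the median widens the miss. The 289 steps counted include this step.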